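Two bonds change in `c1c(nc2s[c:5](nn12)[Cl:3])-c1ccc(Br)cc1.c1c(cc[c:6](c1)[O-:4])F>>[Cl-:3].c1c[c:6]([O:4][c:5]2sc3n(cc(n3)-c3ccc(Br)cc3)n2)ccc1F`: C5-O4 forms and Cl3-C5 breaks. What happens here is an attack by an anionic nucleophile on an aromatic carbon that carries a halogen.

Both changes meet at one atom, C5, which takes on the oxygen and gives up the chlorine in the same step. What surrounds that atom? The substrate has two five-membered rings that share a nitrogen and a carbon. C5 belongs to one of them and is bonded to a ring sulfur, a ring nitrogen and Cl3. A phenyl ring that carries bromine stands on a carbon of the other ring. No bond to bromine or to fluorine is drawn as forming or breaking.

What surrounds the attacking atom? O4 bears the formal negative charge of the 4-fluorophenoxide and is bonded to C6. The fluorine sits on the ring carbon opposite C6. In the product, O4 bridges C6 and C5, and Cl3 stands alone as chloride.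

The drawing leaves the saddle point open. How long are the two changing bonds in that structure? The optimised geometry shows lengths of 1.94 Å for C5-O4 and 1.73 Å for Cl3-C5 at the saddle. For comparison, the two outer structures give C5-O4 at 1.34 Å at the product end of the path and a Cl3-C5 distance of 1.70 Å at the reactant end of the path.

How much bonding do these atom pairs share at the saddle point? Throughout, charges and Wiberg bond orders were taken from GFN2-xTB. The saddle point carries a bond order of 0.36 for C5-O4 at the saddle and a bond order of 0.98 for Cl3-C5.

O4 has a second bond, the one to C6. What does the same structure say about it? The calculation assigns a bond order of 1.23 for C6-O4.

Which partner supplies the electrons for the new bond? The 4-fluorophenoxide has given up charge at the saddle point, and the substrate has taken up charge at the transition state.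

That leaves the energy. How high is the step, and where does it finish? The neural network potential OrbMol v2 yielded both geometries and energies. For the energies, barriers start from the complex of the two partners, in gas-phase free energy (Grimme's treatment of low modes, at 298 K and 1 atm), where nothing else is named. The climb to the saddle point comes out as a barrier of 4.5 kcal/mol. On the product side stands a reaction energy of -22.9 kcal/mol, from the first minimum to the last, the products lying together as one complex. The path was followed from one initial conformer. The potential was built to copy ωB97M-V in def2-TZVPD. A correction fitted to DFT on steps of this kind lowered the energy of the saddle point by three tenths of a kcal/mol.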